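In `C/[CH:8]=[CH:3]\N[CH:6]=[C:1]=O>>C[C@@H:8]1[C:1](=O)[C@@H:6]2N[C@@H:3]21` the bonds to be made are C6-C3 and C8-C1, while C6-C1 and C3-C8 each drop to a single bond. What changes in this step is this: two carbon-carbon bonds form and two carbon-carbon double bonds become single bonds; the class of this step holds steps that start from one molecule, taken from a public data set and computed anew, that share one pattern of such changes with it. Membership goes by the changing bonds and by which of them share an atom, not by what else the molecule bears; the largest member has 9 non-hydrogen atoms. The reactant `C/[CH:8]=[CH:3]\N[CH:6]=[C:1]=O` is an open chain of seven non-hydrogen atoms. One end is a ketene unit: C6 carries one hydrogen and the nitrogen and is double-bonded to C1, and C1 bears a doubly bonded oxygen as its only other partner. The other end is an alkene, in which C3 carries one hydrogen and the nitrogen, and C8 carries one hydrogen and a methyl group. The methyl group and the nitrogen stand cis across that double bond as drawn. The nitrogen bears one hydrogen and is the sole link between the two ends, joined to C3 and to C6. The product `C[C@@H:8]1[C:1](=O)[C@@H:6]2N[C@H:3]12` is bicyclic: a new four-membered carbon ring runs through C1, C6, C3 and C8, and the new C6-C3 bond also closes a three-membered ring with the nitrogen, the two rings sharing that bond. C1 is now a ketone carbon bonded to C6 and C8. C3 and C6 each bear one hydrogen and three ring bonds, and C6, C3 and C8 are drawn as defined stereocentres. Gas phase, electronic energies, barriers from the minimum at the reactant end of the path; the geometries come from B3LYP-D3(BJ)/def2-SVP. From M06-2X/def2-TZVP to ωB97M-V/def2-TZVP this step's barrier goes from 32.0 kcal/mol to 30.9 kcal/mol: by -1.1 kcal/mol. In its class, 53 steps computed alike, the same change comes to -0.8 kcal/mol in the median and to between -2.1 kcal/mol and +1.3 kcal/mol in eight of ten: this step lies inside that span. Here the allowance outweighs the class's median move, -0.8 kcal/mol; for a next step computed alike expect the barrier at ωB97M-V/def2-TZVP within 2.1 kcal/mol of its barrier at M06-2X/def2-TZVP plus the class's median: of the steps counted, eight of ten or more bear that out. If nothing is added, this step's barrier at M06-2X/def2-TZVP is 1.1 kcal/mol off the one at ωB97M-V/def2-TZVP; with the median added the sum reads 31.2 kcal/mol and misses by 0.3 kcal/mol: within the allowance. The 53 steps counted include this step.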